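`CC[S:1]C.Fc1cc(F)cc([C:3](=[O:2])[O:7][OH:9])c1`

The sulfur S1 carries one methyl and one ethyl group. In the other molecule O9 bears H9 and is joined to O7. O7 sits on C3, and C3 also carries the doubly bonded O2 and a ring with two fluorine atoms, each meta to C3.

The step as drawn is `CC[S:1]C.Fc1cc(F)cc([C:3](=[O:2])[O:7][OH:9])c1>>CC[S@:1](C)=[O:9].Fc1cc(F)cc([C:3]([OH:2])=[O:7])c1`.

The step drawn here, read from left to right, is an oxidation of a sulfide or thiophene at sulfur by a peracid.

What must change? S1-O9 forms and H9-O2 forms, while O9-H9 breaks and O9-O7 breaks. C3-O2 drops to a single bond and O7-C3 rises to a double bond.

What should the energies look like? The forecaster reasoned that the sulfur with its two alkyl groups would attack readily. The forecaster thought that the two fluorines would make the peroxide oxygen more electrophilic and the departing group a better leaving group. It reasoned that nothing around the molecules would stabilise the charge separation, and that this would keep the barrier from being very small. The forecaster expected a strongly downhill step, since a weak oxygen-oxygen bond and a peroxide oxygen-hydrogen bond would be exchanged for a very strong sulfur-oxygen bond and an acid oxygen-hydrogen bond.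

How high is the barrier? For everything below, the level is ωB97M-V/def2-TZVP//B3LYP-D3(BJ)/def2-SVP in the gas phase and the energies are given in electronic energy, unless something else is named; a barrier is counted from the separated molecules. The calculation finds a barrier in electronic energy above the separated molecules at ωB97M-V/def2-TZVP//B3LYP-D3(BJ)/def2-SVP in the gas phase that comes to 12.0 kcal/mol. As for the height of the climb, the blind forecast of 13.0 kcal/mol for the barrier in electronic energy above the separated molecules at ωB97M-V/def2-TZVP//B3LYP-D3(BJ)/def2-SVP in the gas phase came out 1.0 kcal/mol too high, which counts as a hit.

What happens to that figure in other kinds of energy? Next comes a barrier in electronic energy with zero-point energy above the separated molecules at ωB97M-V/def2-TZVP//B3LYP-D3(BJ)/def2-SVP in the gas phase that comes to 11.9 kcal/mol. Enthalpy brings a barrier in enthalpy above the separated molecules at ωB97M-V/def2-TZVP//B3LYP-D3(BJ)/def2-SVP in the gas phase that comes to 12.0 kcal/mol. The harmonic vibrations then yield a barrier in free energy (harmonic, 1 atm) above the separated molecules at ωB97M-V/def2-TZVP//B3LYP-D3(BJ)/def2-SVP in the gas phase that comes to 22.4 kcal/mol.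

The treatment of low modes after Grimme gives each vibration an entropy between that of a harmonic oscillator and that of a free rotor, closer to the rotor the softer the vibration, while zero-point energy and enthalpy stay harmonic. With that treatment the calculation has a barrier in free energy (low modes after Grimme, 1 atm) above the separated molecules at ωB97M-V/def2-TZVP//B3LYP-D3(BJ)/def2-SVP in the gas phase that comes to 24.5 kcal/mol.

The standard state is the remaining choice. The harmonic treatment at this state gives a barrier in free energy (harmonic, 1 M) above the separated molecules at ωB97M-V/def2-TZVP//B3LYP-D3(BJ)/def2-SVP in the gas phase that comes to 20.5 kcal/mol. The treatment after Grimme gives a barrier in free energy (low modes after Grimme, 1 M) above the separated molecules at ωB97M-V/def2-TZVP//B3LYP-D3(BJ)/def2-SVP in the gas phase that comes to 22.6 kcal/mol.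

From where is the climb counted? The computed path has a barrier in electronic energy above the complex of the two partners at ωB97M-V/def2-TZVP//B3LYP-D3(BJ)/def2-SVP in the gas phase that comes to 18.7 kcal/mol. The same start carries a barrier in free energy (low modes after Grimme, 1 M) above the complex of the two partners at ωB97M-V/def2-TZVP//B3LYP-D3(BJ)/def2-SVP in the gas phase that comes to 17.8 kcal/mol.

How far apart do the two zeros lie?

Counted from the complex of the two partners the barrier in electronic energy at B3LYP-D3(BJ)/def2-SVP in the gas phase is 11.1 kcal/mol higher than counted from the separated molecules. The depth of the complex is no sharp number here: in a double-zeta basis close partners borrow each other's basis functions, and that lowers both the complex and the transition state by a few kcal/mol against the separated molecules.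

Where does the step lead? The computed products lie at a -45.8 kcal/mol reaction energy in electronic energy between the separate, relaxed molecules of the two sides at ωB97M-V/def2-TZVP//B3LYP-D3(BJ)/def2-SVP in the gas phase. The blind forecast of -52.0 kcal/mol for the reaction energy in electronic energy between the separate, relaxed molecules of the two sides at ωB97M-V/def2-TZVP//B3LYP-D3(BJ)/def2-SVP in the gas phase came out 6.2 kcal/mol too low. The path itself has a -55.0 kcal/mol reaction energy in electronic energy between the minima at the two ends of the path at ωB97M-V/def2-TZVP//B3LYP-D3(BJ)/def2-SVP in the gas phase. The geometry method gives a -44.2 kcal/mol reaction energy in electronic energy between the minima at the two ends of the path at B3LYP-D3(BJ)/def2-SVP in the gas phase.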